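The bonds to be made and broken run between the labelled atoms of this reaction: `C[N:7](C)[C:2](=[O:3])/[C:4](N)=[N:9]\O>>C[N:7](C)[N:9](O)[C:4](N)=[C:2]=[O:3]`. A nitrogen-nitrogen bond forms, a carbon-nitrogen bond breaks, a carbon-carbon single bond becomes a double bond and a carbon-nitrogen double bond becomes a single bond: this step and the other members of its class, steps that start from one molecule, taken from a public data set and computed anew, share this pattern of bonds. For the class it counts which bonds change and which of them share an atom, nothing else in the molecule; no member has more than 9 non-hydrogen atoms.

The starting molecule is an open chain with no ring. Its carbonyl carbon C2 carries O3, the dimethylamino nitrogen N7 and the neighbouring carbon C4, and this end of the molecule is an amide. C4 carries an amino group and is double-bonded to N9. N9 carries a hydroxyl group, and this end of the molecule is an oxime. N7 has two methyl groups and is bonded to C2. In this step N7-C2 breaks and N7-N9 forms, and the dimethylamino group ends up on nitrogen. On the chain between them, C2-C4 rises to a double bond and C4-N9 drops to a single bond. At the saddle point four of the five labelled atoms form a ring, and the fifth lies outside it. New in the product are a nitrogen-nitrogen link and a ketene end: N9 now bears N7, its hydroxyl group and C4 on three single bonds, C4 bears the amino group as well, and C2 is doubly bonded to both C4 and O3.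

Both barriers are electronic energies in the gas phase, counted from the minimum at the reactant end of the path, on geometries from B3LYP-D3(BJ)/def2-SVP. This step's barrier is 86.5 kcal/mol at M06-2X/def2-TZVP and 84.3 kcal/mol at ωB97M-V/def2-TZVP: it moves by -2.2 kcal/mol. For that change the class's median is -1.4 kcal/mol over 67 steps computed alike; eight of ten lie between -2.2 kcal/mol and -0.8 kcal/mol; this step lies at the lower edge of that span. What carries over to a next step computed alike is the barrier at M06-2X/def2-TZVP plus the class's median, with an allowance of 0.8 kcal/mol, as an estimate of the barrier at ωB97M-V/def2-TZVP: eight of ten or more of the counted steps lay inside. This step's own barriers, 86.5 kcal/mol at M06-2X/def2-TZVP and 84.3 kcal/mol at ωB97M-V/def2-TZVP, differ by 2.2 kcal/mol; with the median added the sum reads 85.1 kcal/mol and misses by 0.8 kcal/mol: within the allowance. This step is itself among the 67 steps counted.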